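The starting material `C[CH:1]1[C:4](=O)[CH2:6][C:9]1=O` is a four-membered carbon ring with two ketone groups facing each other across it. Between the two carbonyl carbons, C4 and C9, sit two saturated carbons. C1 carries a methyl group and one hydrogen. C6 is a plain methylene. The products are two ketenes, `C[CH:1]=[C:4]=O` and `[CH2:6]=[C:9]=O`, so the ring has to be cut across. C1-C9 breaks and C6-C4 breaks. C1-C4 rises to a double bond and C6-C9 rises to a double bond, and each carbonyl oxygen stays on its own carbon. The four reacting atoms are the four ring atoms themselves.

From the structures alone, the methyl group is the one thing that tells the two breaking bonds apart. The forecaster reasoned that a methyl-bearing C1 would carry developing radical or carbanion character better than the bare methylene C6 could (rightly for a radical, but mistakenly for a carbanion, which a methyl group usually makes less stable). It therefore expected C1-C9 to stretch before C6-C4. The forecaster pictured the second bond following in the same event, so that no intermediate would appear and the path would run in one stage. The forecaster judged the splitting to be strongly endothermic, so the transition state should be late. For the barrier, the forecaster reasoned that the cost of joining two ketenes plus the energy released by that joining would have to be paid on the way back.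

Now to the path itself, from the ring toward the two ketenes. Two conventions apply throughout: unless something else is named, an energy here is an electronic energy at B3LYP-D3(BJ)/def2-SVP in the gas phase, and a barrier is counted from the minimum at the reactant end of the path, and the charges are IAO charges and the bond orders are of Wiberg's kind, in the IAO basis.

The thing to watch at the opening of the bond-changing stretch is the pair of ring bonds on either side of the methylene and the methyl-bearing carbon. In the calculation, at 25% of the stretch of the path in which the bonds change the electronic energy at B3LYP-D3(BJ)/def2-SVP in the gas phase is 29.5 kcal/mol above the minimum at the reactant end of the path, with C1-C9 at 1.58 Å (bond order 0.85), C6-C4 at 2.05 Å (0.61).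

The next place to look is the top of the profile, again at those two ring bonds. There, at 58% of that stretch the energy is 41.4 kcal/mol, with C1-C9 at 1.74 Å (bond order 0.63), C6-C4 at 2.59 Å (0.19). As to where the summit lies, the transition state lies at 58% of the stretch of the path in which the bonds change.

What does this mean for the sequence of the two cuts? The blind forecast that C1-C9 would change before C6-C4 along the path does not hold: along the path C6-C4 changes before C1-C9. On the number of stages, the forecast that the path would run in one stage holds: along the path the bonds change in one stage. Regarding the position of the saddle point: the forecast that the transition state would be late does not hold: judged by how far the bond changes have come, the transition state is central.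

What remains is the height of the climb. The path's own summit corresponds to a 41.4 kcal/mol barrier in electronic energy above the minimum at the reactant end of the path at B3LYP-D3(BJ)/def2-SVP in the gas phase. A single-point energy on the same geometries yields a 44.7 kcal/mol barrier in electronic energy above the minimum at the reactant end of the path at ωB97M-V/def2-TZVP//B3LYP-D3(BJ)/def2-SVP in the gas phase. For the height, the blind forecast of 52.0 kcal/mol for the barrier in electronic energy above the minimum at the reactant end of the path at B3LYP-D3(BJ)/def2-SVP in the gas phase was 10.6 kcal/mol too high.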